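Bonds to make and break, by label, in `CN(C)C(=O)[N-:6]/[N+:1](C)=[N:8]/C.C[C:5]#[CH:4]>>CN(C)C(=O)[N:6]1[N:1](C)[N:8](C)[CH:4]=[C:5]1C`: N8-C4 and N6-C5 are the two to make, and no bond between two atoms is lost outright. The step drawn here, read from left to right, is a 1,3-dipolar cycloaddition of an azimine to an alkyne.

The azimine `C/[N:8]=[N+:1](\C)[N-:6]C(=O)N(C)C` is an open chain of three nitrogens: N6, N1 and N8. N6 carries the formal negative charge and a carbonyl group, and the carbon of that carbonyl group also bears a dimethylamino group. N1, the middle nitrogen, carries the formal positive charge and a methyl group. N8 carries a methyl group and is joined to N1 by a double bond. N1-N6 is drawn as a single bond on both sides of the reaction.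

The alkyne `[CH:4]#[C:5]C` is propyne. C4 is its terminal carbon and bears one hydrogen; C5 is its inner carbon and bears a methyl group; C4-C5 is the triple bond.

The pairing as drawn puts the hydrogen-bearing carbon C4 on N8, the nitrogen end with the methyl group, and the methyl-bearing carbon C5 on N6, the nitrogen end with the carbonyl group. N8-C4 forms at one end of the chain, and N6-C5 closes the ring at the other. N8-N1 drops to a single bond, and C4-C5 is left as a double bond.

What is new in `C[C:5]1=[CH:4][N:8](C)[N:1](C)[N:6]1C(=O)N(C)C` is a neutral five-membered ring of three nitrogens and two carbons, with no formal charge left on N6 or N1.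

On geometries from B3LYP-D3(BJ)/def2-SVP throughout: electronic energies in the gas phase, with barriers from the separated molecules. At B3LYP/def2-SVP this step's barrier is 19.7 kcal/mol, at B3LYP-D3(BJ)/def2-SVP 10.9 kcal/mol: a move by -8.8 kcal/mol. For that change the class's median is -8.8 kcal/mol over 255 steps computed alike; eight of ten lie between -10.2 kcal/mol and -7.4 kcal/mol; this step lies inside that span. The barrier at B3LYP/def2-SVP with the class's median added came within 1.4 kcal/mol of the barrier at B3LYP-D3(BJ)/def2-SVP in eight of ten or more of these steps: allow for as much on a next step of the class. For this step the sum is 10.9 kcal/mol and the barrier at B3LYP-D3(BJ)/def2-SVP 10.9 kcal/mol: 0.0 kcal/mol apart, within the allowance.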